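`O=c1o[cH:5][cH:7][cH:6][cH:2]1.[CH:1]#[CH:8]>>O=C1O[C@H:5]2[CH:7]=[CH:6][C@@H:2]1[CH:1]=[CH:8]2`

`O=c1o[cH:5][cH:7][cH:6][cH:2]1.c1ccc([C:1]#[CH:8])nc1>>O=C1O[C@@H:5]2[CH:7]=[CH:6][C@H:2]1[C:1](c1ccccn1)=[CH:8]2`

One class holds both reactions shown: taken from left to right as drawn, either one is a Diels-Alder reaction of a 2-pyrone with an alkyne.

Same in both: the left-hand side holds the pyrone ring of oxygen and carbon atoms, with a carbonyl group at the carbon next to the ring oxygen. Ring order, for later: ring oxygen, C5, C7, C6, C2, carbonyl carbon, then back to the ring oxygen. Its partner on the left is an alkyne with the triple bond C1-C8. In the hydrogen member, C1 and C8 each carry a hydrogen. In the 2-pyridyl member, C8 carries a hydrogen and C1 carries the 2-pyridyl group, attached through the ring carbon next to the ring nitrogen.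

The right-hand side of each member is a bicyclic molecule with C2 and C5 as bridgeheads. Bridges join them: C6 and C7, C1 and C8, and the carbonyl carbon and ring oxygen. New on the right are the single bonds C2-C1 and C5-C8. No connection between atoms is gone. C2-C6 drops to a single bond, C7-C5 drops to a single bond, and C6-C7 rises to a double bond. C1-C8 is drawn as a double bond on the right.

The changed group is the substituent on C1: hydrogen in the hydrogen member, 2-pyridyl in the 2-pyridyl member. On both sides it sits directly on an atom whose bonds change: the alkyne carbon C1 on the left, and on the right the alkene carbon C1, bonded to bridgehead C2.

Right-hand side less left-hand side, taken between the separate, relaxed molecules of the two sides: that is either member's reaction energy; structures are not part of the comparison: reactants and products are the gas-phase ones in both media; which member has the lower, that is the more negative, reaction energy is said only for differences above 1.0 kcal/mol; neither the kind of energy nor the level changes: each number is an electronic reaction energy at B3LYP-D3(BJ)/def2-SVP.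

The reaction energies in the gas phase are -37.4 kcal/mol (the hydrogen member) and -40.5 kcal/mol (the 2-pyridyl member): a difference of 3.1 kcal/mol, and the 2-pyridyl member lies lower.

In a conductor-like polarizable continuum model of acetonitrile, -35.1 kcal/mol is computed as the reaction energy of the hydrogen member, -37.9 kcal/mol as that of the 2-pyridyl member, so that the 2-pyridyl member lies 2.8 kcal/mol lower.

The 2-pyridyl member's reaction energy less the hydrogen member's equals the energy of an exchange on paper, in which the 2-pyridyl member's reaction runs forwards and the hydrogen member's backwards.

The step from the gas phase to the conductor-like model of acetonitrile changes the reaction energy of the hydrogen member by +2.3 kcal/mol and that of the 2-pyridyl member by +2.6 kcal/mol; the difference reads -3.1 kcal/mol in the gas phase and -2.8 kcal/mol in the conductor-like model of acetonitrile and so changes by 0.3 kcal/mol.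

In this class, where 533 pairs of 315 reactions are counted, the median sizes are 2.0 kcal/mol for the shift of a reaction energy and 0.5 kcal/mol for the change of a difference; in eight pairs out of ten the change stays at 0.9 kcal/mol or less; for the 414 pairs that can be ranked in the gas phase, the ranking in the conductor-like model of acetonitrile is the same in 383, reversed in none and too close to call in 31; that count includes this pair.

For a pair of the class that was not counted, the difference in the conductor-like model of acetonitrile can be put equal to the one in the gas phase, a rule that is off by 0.9 kcal/mol or less eight times out of ten; of the 414 ranked pairs the ranking survives in 383; for a single reaction energy the median shift is 2.0 kcal/mol, two times the difference's 0.5 kcal/mol or more; the counts compare one setting with the other and give no verdict on the continuum model.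

In this pair the difference changes by 0.3 kcal/mol, within the rule's 0.9 kcal/mol; the 2-pyridyl member stays the lower member, in the gas phase and in the conductor-like model of acetonitrile.

How often such an estimate holds was counted on some computed cases of the class; for further cases it may hold less often.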